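Notes to self on the cycloaddition of `CC[C:3](C)=[N+:7]=[N-:1]` with `CC(=O)O[CH:4]=[CH2:9]`, which ends at `CC[C@@:3]1(C)[N:7]=[N:1][C@@H:4](OC(C)=O)[CH2:9]1`.

Start with what sits where. In the diazo compound, C3 carries an ethyl group and a methyl group and is double-bonded to N7, which bears the formal positive charge. N7 is double-bonded in turn to the terminal N1, which bears the formal negative charge. In the vinyl ester, C4 is the alkene carbon that holds the acetoxy oxygen, and C9 is the unsubstituted methylene end.

Now the product. It is a five-membered ring made of C3, N7, N1, C4 and C9. Two bonds form: C3-C9 forms between the diazo carbon and the methylene end, and N1-C4 forms between the terminal nitrogen and the oxygen-bearing carbon. As drawn, C3-N7 drops to a single bond, and C9-C4 drops to a single bond as well. The nitrogen pair ends up as the double bond of the ring. C3 becomes a stereocentre with four different carbon and nitrogen neighbours, and C4 becomes one too.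

Questions to carry along the path. How long are the two new contacts at the reactant end of the stretch where the bonds change, and what does the energy stand at there? Where on that stretch does the transition state lie? How high is the barrier? Does the path run in one go or with a pause? And how do the ring bonds look at the product end?

Conventions, so I do not mix things up later: unless something else is named, an energy here is an electronic energy at B3LYP-D3(BJ)/def2-SVP in the gas phase, and a barrier is counted from the complex of the two partners; bond orders are Wiberg bond orders in the IAO basis and charges are IAO charges.

Reactant end, eyes on the two gaps between the partners. In the calculation, 4% into the stretch of the path in which the bonds change, the electronic energy at B3LYP-D3(BJ)/def2-SVP in the gas phase stands at 8.2 kcal/mol above the complex of the two partners; C3-C9 is 2.64 Å long (bond order 0.06), N1-C4 is 2.64 Å long (0.06).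

Next thing to look for is the top of the profile. On its location, the transition state comes at 38% of the stretch of the path in which the bonds change, and judged by how far the bond changes have come, the transition state is early. For its height, the path's own level yields a barrier in electronic energy above the complex of the two partners at B3LYP-D3(BJ)/def2-SVP in the gas phase that comes to 16.2 kcal/mol. A single-point refinement on the same geometry returns a barrier in electronic energy above the complex of the two partners at ωB97M-V/def2-TZVP//B3LYP-D3(BJ)/def2-SVP in the gas phase that comes to 17.8 kcal/mol.

On the shape of the profile, the path has a single stage.

How far along does each new bond reach its midpoint? For the carbon-carbon contact, C3-C9 is half changed at 47% of the stretch of the path in which the bonds change. For the nitrogen-carbon contact, N1-C4 is half changed at 54% of that stretch.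

Last stop is the product end, where the ring is what to inspect, again through the same two distances and their bond orders. The computed path shows that 97% into the stretch of the path in which the bonds change, the electronic energy at B3LYP-D3(BJ)/def2-SVP in the gas phase stands at 21.3 kcal/mol below the complex of the two partners; C3-C9 is 1.59 Å long (bond order 0.95), N1-C4 is 1.67 Å long (0.85).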